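How far along its path does the saddle point of the step `Clc1ccc(-[n:9]2[n:2][n:1][c:4](-c3ccccc3)[n:6]2)cc1>>Clc1ccc([N-:9][N+:6]#[C:4]c2ccccc2)cc1.[N:2]#[N:1]` lie, and where does that stand among the steps of its class?

Two bonds have to be broken, C4-N1 and N9-N2, and no bond has to be made between atoms that start unbonded. Two further bonds stay in place and change in order: C4-N6 and N2-N1 are ring bonds on the left and triple bonds on the right.

The step drawn here, read from left to right, is a loss of dinitrogen from a 2,5-disubstituted tetrazole to a nitrile imine.

The tetrazole `Clc1ccc(-[n:9]2[n:2][n:1][c:4](-c3ccccc3)[n:6]2)cc1` has a five-membered ring of four nitrogens and one carbon. Going round it, the atoms run N9, N2, N1, C4, N6 and back to N9. Two ring atoms carry substituents. N9 bears a para-chlorophenyl group, with the chlorine at the para carbon of that benzene ring, and C4 bears a plain phenyl group. N2, N1 and N6 carry no substituent. N6 stands between the two substituted atoms, bonded to both of them.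

Each of the two bonds to be broken therefore joins a substituted ring atom to an unsubstituted one: C4-N1 runs from the phenyl-bearing carbon to N1, and N9-N2 runs from the aryl-bearing nitrogen to N2. N1 and N2 are neighbours, so cutting these two bonds lifts them out of the ring as one unit. That unit is dinitrogen `[N:2]#[N:1]`, which has a triple bond between N2 and N1 and bears no substituent.

The other three ring atoms stay joined as an open chain, the nitrile imine `Clc1ccc([N-:9][N+:6]#[C:4]c2ccccc2)cc1`. Along this chain the para-chlorophenyl group sits on N9, which carries a formal negative charge. N9 is bonded to N6, which carries a formal positive charge, and N6 is joined by a triple bond to C4, which keeps its phenyl group. One molecule thus gives two, and all five ring atoms are accounted for, three in the chain and two in dinitrogen.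

At B3LYP-D3(BJ)/def2-SVP in the gas phase: electronic energies, counted from the minimum at the reactant end of the path; a bond's progress is the share made of its change in Wiberg bond order between the path's two ends.

38.1 kcal/mol is the barrier, +18.1 kcal/mol the reaction energy.

The saddle point has C4-N1 at 1.79 Å (bond order 0.52) and N9-N2 at 2.22 Å (bond order 0.28).

On the mean the two breaking bonds have come 69% of their way at the saddle point; the 74 steps of its class computed alike show a median of 68%, eight of ten between 67% and 71%: this step lies inside that span.

These steps split at their median reaction energy, +20.4 kcal/mol: the less uphill half has its saddle points at a median of 68%, the other half at 69%: within a point of each other: in this class the two halves do not part; this step is of the less uphill half.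

Three classes, computed alike and ordered by their median reaction energies, each with that median and, behind it, the median of how far the bonds have come at its saddle points: a 1,3-dipolar cycloaddition of a nitrile imine to an alkene, 273 steps: -56.0 kcal/mol, 23%; a 1,3-dipolar cycloaddition of a diazo compound to an alkene, 657 steps: -23.3 kcal/mol, 34%; this step's class, 74 steps: +20.4 kcal/mol, 68%.

Eight of ten or more of the steps of this step's class keep within 3 points of its median; allow for as much on a next step of the class. At the more reliable ωB97M-V/def2-TZVP the median reaction energy for the 1,3-dipolar cycloaddition of a diazo compound to an alkene would be about -31 kcal/mol in place of -23.3 kcal/mol.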